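The reacting atoms of `CC(=O)O/[C:6]([CH:8]=[CH2:3])=[CH:2]/[CH:5]=[C:9]=O>>CC(=O)O[C:6]1=[CH:8][CH2:3][C:9](=O)[CH:5]=[CH:2]1` stand at the two ends of an open carbon chain: C9 is the central carbon of the ketene group, doubly bonded to its oxygen and to C5, and C3 is the methylene end of the vinyl group on C6. As drawn, from left to right, this step is a six-electron ring closure of a dienylketene to a cyclohexa-2,4-dienone. In the reactant, C6 also bears an acetoxy group, attached through its ester oxygen, while C5, C2 and C8 each carry one hydrogen. The chain runs C3, C8, C6, C2, C5, C9. The product is a six-membered carbocycle with C9 as its ketone carbon, and C3 is its one ring methylene. The acetoxy group stands on C6, three bonds from C9 in either direction round the ring. The one new bond is C9-C3, which closes the ring, and no bond breaks outright. C5-C2 rises to a double bond, and so does C6-C8. C9-C5 drops to a single bond, as do C2-C6 and C8-C3. The comparison is of electronic energies in the gas phase; both levels are run on one set of geometries, from B3LYP-D3(BJ)/def2-SVP; by reaction energy is meant the difference between the reactant and the product, each at its lowest located minimum. This step's reaction energy reads -25.7 kcal/mol at B3LYP-D3(BJ)/def2-SVP and -22.4 kcal/mol at B3LYP-D3(BJ)/def2-TZVP; that is a shift of +3.3 kcal/mol. Within the class, over 127 counted steps, the same change of level shifts the reaction energy by +3.3 kcal/mol in the median, by +2.5 kcal/mol to +4.2 kcal/mol in eight of ten; this step, one of those counted, lies inside that span. Given a further step of the class, its reaction energy at B3LYP-D3(BJ)/def2-SVP plus 3.3 kcal/mol stands for the one at B3LYP-D3(BJ)/def2-TZVP, with a margin of 0.9 kcal/mol, that span's farthest reach from its median; what the margin covers is the shift's spread among the counted steps, not the error of either level. On this step -25.7 kcal/mol plus 3.3 kcal/mol gives -22.4 kcal/mol, which is the value computed at B3LYP-D3(BJ)/def2-TZVP to the tenth.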